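How high is the barrier of this step, and what does its transition state look like?

Let us take this slowly, and begin with somebody who tried to answer blind. The forecaster saw the structures, the bonds that change, the level, the medium and the question itself. It saw no number of the calculation. So you and the forecaster start from the same place, the drawing. The reaction as drawn runs `COC(OC)[C@:5]1(F)[CH:1]=[CH:2][C:9]1=O>>COC(OC)/[C:5](F)=[CH:1]\[CH:2]=[C:9]=O`. As drawn, from left to right, this step is an electrocyclic ring opening of a cyclobutenone to a vinylketene.

Read the drawing atom by atom. The reactant has a four-membered ring. Its ring atoms are C5, C1, C2 and C9. C5 carries the fluorine and the dimethoxymethyl group, C9 carries the carbonyl oxygen, and C1 and C2 share the ring double bond. In the drawn product the ring is open. C9-C5 breaks, C1-C5 rises to a double bond, C2-C1 drops to a single bond, and C9-C2 rises to a double bond. C9 ends as the central carbon of the ketene. Only one bond breaks, and no new bond links atoms that were apart.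

Now for the forecaster's reasoning from that drawing. The forecaster reasoned that the whole cost would lie in stretching C9-C5 and in twisting the groups on C5 and C9. It expected the fluorine to rotate outward and the dimethoxymethyl group to rotate inward. The forecaster judged the outward sense favourable for a fluorine. The forecaster thought the dimethoxymethyl group small and flexible, and it expected only a limited penalty from its inward turn. The carbonyl should help as well, the forecaster argued, because the breaking bond could donate into it as the ketene forms. The forecaster guessed a figure for the barrier that would lie under that of a bare cyclobutene opening. The forecaster thought the outward fluorine would stabilise the closing part of the path, and it pictured a central transition state. It also guessed a length for C9-C5 at that point.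

Now we can leave the drawing and go to the calculation, one question at a time. One convention comes first: the level is M06-2X/def2-TZVP//B3LYP-D3(BJ)/def2-SVP in the gas phase and the energies are given in free energy (low modes after Grimme, 1 M), unless something else is named; a barrier is counted from the reactant at its lowest located minimum. The path runs in one stage, and the saddle point on it has a single imaginary frequency of 521i cm-1.

Take the energy first. The climb to that saddle point is a barrier in free energy (low modes after Grimme, 1 M) above the reactant at its lowest located minimum at M06-2X/def2-TZVP//B3LYP-D3(BJ)/def2-SVP in the gas phase that comes to 25.4 kcal/mol. The blind forecast of 23.0 kcal/mol for the barrier in free energy (low modes after Grimme, 1 M) above the reactant at its lowest located minimum at M06-2X/def2-TZVP//B3LYP-D3(BJ)/def2-SVP in the gas phase lies 2.4 kcal/mol under the calculated value. The step as a whole has a -6.4 kcal/mol reaction energy in free energy (low modes after Grimme, 1 M) between the separate, relaxed molecules of the two sides at M06-2X/def2-TZVP//B3LYP-D3(BJ)/def2-SVP in the gas phase.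

Next comes the bond that breaks. The path opens with C9-C5 at 1.57 Å at the reactant end of the path and reaches C9-C5 at 2.15 Å at the transition state. The forecast of 2.10 Å for C9-C5 is 0.05 Å shorter than the calculated value and counts as a hit.

That leaves the look of the transition state, and for this we need two more measures. Here by bond order is meant the Wiberg bond order in the IAO basis, by charge the IAO charge, at B3LYP-D3(BJ)/def2-SVP. The carbonyl carbon shows a charge of 0.36 e on C9 at the reactant end of the path and then a charge of 0.40 e on C9 at the transition state. The carbon bearing the fluorine shows a charge of 0.23 e on C5 at the reactant end of the path and then a charge of 0.17 e on C5 at the transition state.

Now the bonds themselves. The bond that breaks shows C9-C5 with a bond order of 0.36, and C9-C5 stands at 63% of its change in bond order. The two bonds that end as double bonds carry C9-C2 with a bond order of 1.34 and C1-C5 with a bond order of 1.33. Between them stands C2-C1 with a bond order of 1.42. The blind forecast that the transition state would be central does not hold: this is a late transition state.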